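Look first at what sits on the reacting atoms. In `COC[c:8]1o[cH:1][cH:9][cH:2]1` the five-membered ring has its oxygen flanked by C8 and C1. C8 carries the methoxymethyl group, C1 only a hydrogen. The partner `C[N:7]=[O:6]` has a methyl group on N7 and nothing further on O6.

Which bonds must change to reach `COC[C@:8]12O[C@H:1]([CH:9]=[CH:2]1)[N:7](C)[O:6]2`? C1-N7 forms and C8-O6 forms, C9-C2 rises to a double bond, and C1-C9, C8-C2 and N7-O6 drop to single bonds. The reacting atoms form a ring of six atoms at the saddle point, and the approach is exo.

How high would you put the climb with no computer at hand? The forecaster reasoned that the nitroso partner should be very reactive by itself, so that an ordinary diene would meet a small barrier. It reasoned that the furan ring would have to give up its special ring stabilisation, which should push the barrier up and take away driving force. The forecaster judged that the methoxymethyl group should count for little. The forecaster concluded that the barrier would be moderate, and that the reaction would release a limited amount of energy.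

Now you need a convention: the level is ωB97M-V/def2-TZVP//B3LYP-D3(BJ)/def2-SVP in the gas phase and the energies are given in electronic energy, unless something else is named; a barrier is counted from the separated molecules. The saddle point then has a barrier in electronic energy above the separated molecules at ωB97M-V/def2-TZVP//B3LYP-D3(BJ)/def2-SVP in the gas phase that comes to 19.8 kcal/mol. On that height, the blind forecast of 14.0 kcal/mol for the barrier in electronic energy above the separated molecules at ωB97M-V/def2-TZVP//B3LYP-D3(BJ)/def2-SVP in the gas phase was 5.8 kcal/mol too low. The product side shows a reaction energy of -9.1 kcal/mol in electronic energy between the separate, relaxed molecules of the two sides at ωB97M-V/def2-TZVP//B3LYP-D3(BJ)/def2-SVP in the gas phase. The blind forecast of -10.0 kcal/mol for the reaction energy in electronic energy between the separate, relaxed molecules of the two sides at ωB97M-V/def2-TZVP//B3LYP-D3(BJ)/def2-SVP in the gas phase was 0.9 kcal/mol too low, which counts as a hit.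

Is that the only barrier you can quote for this saddle point? Walk through the kinds of energy with me. As the opening correction, going from electronic energy to electronic energy with zero-point energy at B3LYP-D3(BJ)/def2-SVP in the gas phase raises the barrier, counted from the separated molecules, by 1.9 kcal/mol. The enthalpy of activation is the gap in enthalpy between the transition state and the starting molecules, that is, the electronic gap with zero-point and thermal terms added on both sides. For this step going from electronic energy to enthalpy at B3LYP-D3(BJ)/def2-SVP in the gas phase moves the barrier, counted from the separated molecules, by 0.9 kcal/mol, which counts as about the same. Next in line is the free energy, where the calculation finds a barrier in free energy (harmonic, 1 atm) above the separated molecules at ωB97M-V/def2-TZVP//B3LYP-D3(BJ)/def2-SVP in the gas phase that comes to 34.7 kcal/mol. What if the low modes are treated after Grimme? You then get a barrier in free energy (low modes after Grimme, 1 atm) above the separated molecules at ωB97M-V/def2-TZVP//B3LYP-D3(BJ)/def2-SVP in the gas phase that comes to 34.9 kcal/mol. And with the other standard state you read a barrier in free energy (low modes after Grimme, 1 M) above the separated molecules at ωB97M-V/def2-TZVP//B3LYP-D3(BJ)/def2-SVP in the gas phase that comes to 33.0 kcal/mol.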